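`CC(=O)NC[C@H]1CN(c2ccc([C:1](C(C)C)=[O:7])cc2)C(=O)O1.[FeH2:4]<-1<-2(<-[P:9](C)(CC[NH:3]2CC[P:2]1(C)C)C)<-[C-]#[O+]`

The organic partner is a ketone whose carbonyl carbon C1 bears an isopropyl group and a benzene ring, and that ring is bound at its para position to the nitrogen of a five-membered cyclic carbamate with an acetamidomethyl side chain. The step is drawn here.

`CC(=O)NC[C@H]1CN(c2ccc([C:1](C(C)C)=[O:7])cc2)C(=O)O1.[FeH2:4]<-1<-2(<-[P:9](C)(CC[NH:3]2CC[P:2]1(C)C)C)<-[C-]#[O+]>>CC(=O)NC[C@H]1CN(c2ccc([C@H:1](C(C)C)[O-:7])cc2)C(=O)O1.[FeH+:4]<-1<-2(<-[C-]#[O+])<-[P:9](C)(CC[NH:3]1CC[P:2]2(C)C)C`

In the drawing an arrow marks a bond for which the ligand gives both electrons. What happens here is the shift of a hydride from a pincer complex of iron to a carbonyl group, as far as the ion pair. At the start the two drawn molecules lie together as one complex. The neural network potential OrbMol v2 gave energies and geometries. At the start Fe4 carries carbon monoxide and an amine pincer with two dimethylphosphino arms, and hydrides H4a and H4b sit on the same iron. The pincer nitrogen N3 bears H3 and is joined through ethylene bridges to P2 and P9. In the product form C1 bears the former H4b and the alkoxide oxygen O7, and Fe4 carries a positive charge. This is one step of the cycle, from a complex taken as already formed. In the drawing C1-H4b forms, and Fe4-H4b breaks.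

The forecaster was given the drawing, the kind of step, the method and a note on the starting form, but no number. The forecaster reasoned that H4b was strongly hydridic, its hold on Fe4 weakened by the other hydride, H4a. It judged that the electron-rich phosphine arms pushed density onto iron while the lone carbon monoxide withdrew it, and that the compact methyl groups added little hindrance on the metal side. It found C1 less eager, crowded by the isopropyl group and fed somewhat by the aryl ring, although the carbamate nitrogen was a damped donor. It gave the decisive help to H3, which could hydrogen-bond to O7, polarise the carbonyl as charge built up and stabilise the alkoxide. Charge separation in the gas phase was normally costly, it granted, but it saw a tight ion pair, with the alkoxide beside the cationic iron and firmly held through H3, and the vacated site stabilised by H4a. With so reactive a hydride it placed the saddle early to central, with the iron-hydride distance moderately stretched and the carbon-hydride distance still long.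

The geometry comes first, and the energies follow. C1-H4b is 1.61 Å at the saddle point, and Fe4-H4b stands at 1.67 Å at the saddle point. The forecast of 1.65 Å for C1-H4b in the transition state came out 0.04 Å too long, and on Fe4-H4b at the saddle point the forecaster named 1.66 Å, which is 0.01 Å too short. O7-C1 stands at 1.25 Å at the transition state, and at the saddle point N3-H3 reads 1.03 Å. At the saddle point O7···H3 reads 1.86 Å. The remaining distances describe the metal frame. At the saddle point Fe4-H4a is 1.54 Å, and Fe4-N3 is 2.06 Å at the saddle point. At the transition state Fe4-P9 stands at 2.20 Å, and Fe4-P2 measures 2.17 Å at the saddle point. No bond lengths are given for the start and the end, as too few were checked. H3 stays on N3, and at the end it holds O7 in an ion pair, and its own move was not followed. The drawing leaves it out, but at the end H4b is still held by Fe4 as well. All three points were computed with paired spins, as a singlet.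

OrbMol v2 imitates ωB97M-V/def2-TZVPD; a small network trained at that level on like steps corrected its electronic energies. Zero-point energy is not part of the electronic energies, while a hydrogen moves in this step. Values are gas-phase electronic energy, counted from the first minimum. The energy profile passes through a saddle point 8.8 kcal/mol above the start. The start is one located arrangement of the partners, in one conformer, which need not be the lowest. On the barrier the forecaster offered 8.0 kcal/mol, which is 0.8 kcal/mol too low. Counted from the start, the final form is 4.2 kcal/mol higher. The ion pair then faces 4.6 kcal/mol for the reverse step. On the end minus the start the forecaster named -2.0 kcal/mol, which is 6.2 kcal/mol too low.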